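In `C[BH-:9](C)[O+:6]=[CH:1]CC1OCCO1>>C[B:9](C)[O:6][CH2:1]CC1OCCO1`, H9-C1 forms and B9-H9 breaks. As drawn, from left to right, this step is a hydride shift from boron to carbon in the Lewis adduct of a borane and a carbonyl compound. The reactant is one molecule, in which boron B9 carries two methyl groups, the hydrogen H9 and the oxygen O6, and is drawn with a formal negative charge. O6 is drawn with a formal positive charge and is doubly bonded to C1. Besides O6, C1 carries one hydrogen and a methylene group. That methylene group is bonded to the carbon lying between the two oxygens of a dioxolane, a five-membered ring of three carbons and two oxygens. In the product, B9 is bonded to three atoms, the two methyl carbons and O6, and B9 and O6 are both formally neutral. C1 there carries two hydrogens, one of them the former H9, along with the methylene group and O6. C1-O6 drops to a single bond. The structures are the gas-phase ones throughout, and a solvent model is laid on them in single-point calculations; the level is B3LYP-D3(BJ)/def2-SVP throughout, and the kind of energy is electronic; barriers are heights above the reactant at its lowest located minimum. For this step a barrier of 11.5 kcal/mol in the gas phase stands beside one of 13.0 kcal/mol in a conductor-like polarizable continuum model of toluene, and the shift is +1.5 kcal/mol. Looking at all 257 counted steps of this class, the same change of medium shifts the barrier by +1.5 kcal/mol in the median, and by +1.1 kcal/mol to +1.9 kcal/mol in eight of ten; this step is one of the counted; it lies within that span. When a further step of the class is taken up, its barrier in the gas phase plus 1.5 kcal/mol stands for the one in the conductor-like model of toluene, the margin being 0.4 kcal/mol, the span's greatest distance from the median; the margin tells how well the one medium's barrier can stand in for the other's, nothing on the continuum model's accuracy. For the step at hand, 11.5 kcal/mol plus 1.5 kcal/mol gives 13.0 kcal/mol, the very value computed in the conductor-like model of toluene, to the tenth; without the 1.5 kcal/mol of the rule the gap is 1.5 kcal/mol.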